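In `C=C(O)[NH:2][CH:6]=[C:3]=N>>[H]/N=[CH:3]/[CH:6]=[N:2]/C(=C)O` the bond to make is C3-H2 and the bond to break is N2-H2. Sorted by what happens to the bonds, this step stands with steps that start from one molecule, from a public data set, recomputed at one level, in which likewise a carbon-hydrogen bond forms, a hydrogen-nitrogen bond breaks, a carbon-nitrogen single bond becomes a double bond and a carbon-carbon double bond becomes a single bond. The class takes in which changing bonds share an atom and leaves out all else in a structure; in size the members go up to 7 non-hydrogen atoms.

The reactant is one open chain. At one end stands an enol unit: a methylene end doubly bonded to a carbon that bears a hydroxyl group. That carbon is joined to N2, an amine nitrogen that carries H2 and links on to C6. C6 bears one hydrogen of its own and has a double bond to C3. C3 bears no hydrogen: it stands in the middle of a cumulated chain, with one double bond to C6 and another to a terminal nitrogen that bears one hydrogen. N2 and C3 are both bonded to C6, with C6 between them. In the same step C6-N2 rises to a double bond and C6-C3 drops to a single bond. At the saddle point the reacting atoms H2, N2, C6 and C3 form a ring of four atoms. In the product `[H]/N=[CH:3]/[CH:6]=[N:2]/C(=C)O`, C3 bears the former H2 and is an imine carbon, and N2 is an imine nitrogen that carries no hydrogen.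

Both barriers count from the minimum at the reactant end of the path, at B3LYP-D3(BJ)/def2-SVP in the gas phase, with geometries and harmonic frequencies of that level; in this class one molecule passes through the saddle point. A barrier with zero-point energy is the electronic barrier plus the change in the energy that vibrations retain at absolute zero. This step has an electronic barrier of 53.5 kcal/mol; with zero-point energy it stands at 50.4 kcal/mol: a correction of -3.1 kcal/mol. In the 54 steps counted for this class the median correction is -4.2 kcal/mol, four in five from -4.6 kcal/mol to -3.7 kcal/mol; this step's correction lies over that range. To estimate a further step of this class, take 4.2 kcal/mol off its electronic barrier and expect to be within 0.5 kcal/mol, as for at least four in five counted steps. For this step the median correction gives 49.3 kcal/mol, the computed barrier 50.4 kcal/mol: a gap of 1.1 kcal/mol, outside the margin.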